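`C=C[C:2]#[N+:3][O-:9].C1CC1[C:4]#[CH:8]>>C=C[c:2]1[n:3][o:9][cH:8][c:4]1C1CC1`

`Fc1ccc([C:2]#[N+:3][O-:9])cc1.C1CC1[C:4]#[CH:8]>>Fc1ccc(-[c:2]2[n:3][o:9][cH:8][c:4]2C2CC2)cc1`

Each of the two reactions drawn here, read from left to right, is a 1,3-dipolar cycloaddition of a nitrile oxide to an alkyne.

The vinyl member and the 4-fluorophenyl member share one alkyne, ethynylcyclopropane, and one set of atom labels. In this alkyne C4 and C8 are joined by a triple bond; C4 carries the three-membered cyclopropyl ring, and C8, the terminal carbon, carries one hydrogen. The other molecule in each reaction is a nitrile oxide with the chain C2, N3, O9: C2 and N3 are triply bonded, N3 bears a formal positive charge and O9 a formal negative charge. Two new bonds form in each reaction, C2-C4 and O9-C8, and no bond is drawn as breaking. With the product written in alternating single and double bonds, C2-N3 drops to a double bond, and C4-C8 drops to a double bond as well. The one group that is changed is the substituent on C2, an atom that forms one of the new bonds. In the vinyl member it is a vinyl group, attached through its internal carbon; in the 4-fluorophenyl member it is a 4-fluorophenyl group, attached through the ring carbon opposite the one that holds fluorine. The product of each reaction is an isoxazole, a five-membered ring running C2, N3, O9, C8, C4, which keeps the cyclopropyl ring on C4 and the varied group on C2.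

The barriers are given in electronic energy, all of them at B3LYP-D3(BJ)/def2-SVP; no structure is optimised anew in the solvent model: the geometries are the gas-phase ones; which barrier is the lower is said only for gaps over 1.0 kcal/mol; for either member a barrier is the height above the separated molecules. In the gas phase the calculation gives 12.9 kcal/mol for the vinyl member and 11.8 kcal/mol for the 4-fluorophenyl member: the two lie 1.1 kcal/mol apart, and the 4-fluorophenyl member has the lower barrier. In a conductor-like polarizable continuum model of toluene one finds a barrier of 14.1 kcal/mol for the vinyl member and of 12.9 kcal/mol for the 4-fluorophenyl member; the gap is 1.2 kcal/mol, and the lower barrier is the 4-fluorophenyl member's. Between the gas phase and the conductor-like model of toluene the two barriers move by +1.2 kcal/mol (the vinyl member) and +1.1 kcal/mol (the 4-fluorophenyl member); taken as the 4-fluorophenyl member's barrier less the vinyl member's, the gap is -1.1 kcal/mol in the gas phase and -1.2 kcal/mol in the conductor-like model of toluene, a move of 0.1 kcal/mol. Among 342 counted pairs that 234 reactions of the class form, by size, the median move is 1.1 kcal/mol for a barrier and 0.2 kcal/mol for a gap, and eight gaps of ten move by 0.5 kcal/mol or less; of the 180 pairs with a called gap in the gas phase the order is the same in the conductor-like model of toluene for 162, the other way round for none and too close to call for 18; this pair is one of those counted. Where a further pair of the class comes in, take the gap in the gas phase as the estimate of the gap in the conductor-like model of toluene, usually to within 0.5 kcal/mol; the barriers themselves move at least twice as far: 1.1 kcal/mol in the median against 0.2 kcal/mol; the 0.5 kcal/mol comes from the spread of the gaps' moves and says nothing of the error of the continuum model. With 0.1 kcal/mol, the move of this pair's gap lies within the allowance of 0.5 kcal/mol; and the order stands: the lower barrier is the 4-fluorophenyl member's in the gas phase and in the conductor-like model of toluene.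

How often such an estimate holds was counted on some computed cases of the class; for further cases it may hold less often.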